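You asked what it takes to swing one ring of this molecule past the other: `O[C:14](=[O:7])[c:13]1sc(-c2ccccc2)[cH:6][c:3]1-[n:10]1[c:4]([CH:5]2CCCC[CH2:1]2)[cH:8]c[c:9]1[CH3:12]`. The origin of both geometries and energies is the neural network potential OrbMol v2.

Now walk the drawing, starting at the phenyl ring at its far end. That ring hangs on a thiophene carbon next to sulfur. The next ring atom is C6, carrying H6, and then comes C3, with C13 beyond it holding the carboxylic acid. From C3 a single bond runs out to N10, the nitrogen of a pyrrole ring with a cyclohexyl group and a methyl group on either side of it. That bond, N10-C3, is the moving part. The motion is a rotation around the bond that joins two aromatic rings, through the plane. Around N10-C3, C9 bears a methyl group, C4 bears a branched alkyl carbon, C13 bears an acyl carbon and C6 bears a hydrogen. Going through the plane brings C9 past C6 and C4 past C13.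

The forecaster reasoned that rings of this kind, joined through the pyrrole nitrogen, splay their outer angles wider than a pair of benzene rings, which eased the passage. Still, the forecaster noted that only C6 offered a bare hydrogen, while the other flanking positions were all occupied. At the start the forecaster pictured the rings standing almost perpendicular, with weak nitrogen-aryl conjugation unable to compete and the acid leaning over the pyrrole face to tilt them a little. On the passage the forecaster took the methyl group against H6 as a moderate clash and placed the real cost where the cyclohexyl group meets the acid. The acid was expected to twist out of the thiophene plane, and the cyclohexyl group to turn H5 toward the acid with its ring pointing toward C8. The forecaster also pictured the rings bending and the outer bonds splaying, which kept the barrier well under that of a rigid clash while leaving it substantial.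

Here is the calculation, in the order of the path. In the starting form the twist about N10-C3 is about 75°, at the top of the barrier 10°, in the final form about 70°. On the twist at the start the forecaster gave 82°, which is about 7° too wide. N10-C3 is 1.41 Å in the starting form, 1.42 Å at the top of the barrier and 1.41 Å in the final form. The torsion C9-N10-C3-C13 measures -176° at the top of the barrier. Where C9 passes C6, the nearest approach is H12···H6 at 1.88 Å. At the top of the barrier, where C4 meets C13, H5···C14 is down to 2.10 Å. The group joined through C4-C5 turns as well, and at the top of the barrier the torsion angle C8-C4-C5-C1 comes to -25°. C13-C14 turns as well on the way.

Now for the answer to your question. The zero is the starting form, in gas-phase electronic energy. The passage runs over a saddle point 26.8 kcal/mol above the start. A single initial conformer lies behind the barrier. The guess for the barrier, 22.0 kcal/mol, came out 4.8 kcal/mol too low. The passage with C9 facing C13 was not computed. The end minus the start comes to 0.7 kcal/mol, and the two count as level. The potential imitates ωB97M-V in def2-TZVPD.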